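`[CH:8]#[N+:6][S-:1].C[C:4](C)=[CH:2]CC#N>>C[C:4]1(C)[CH:8]=[N:6][S:1][C@@H:2]1CC#N`

`[CH:8]#[N+:6][S-:1].C[C:4](C)=[CH:2]c1c(F)c(F)c(F)c(F)c1F>>C[C:4]1(C)[CH:8]=[N:6][S:1][C@@H:2]1c1c(F)c(F)c(F)c(F)c1F`

One class holds both reactions shown: taken from left to right as drawn, either one is a 1,3-dipolar cycloaddition of a nitrile sulfide to an alkene.

One change separates the two drawings: the group on C2 is cyanomethyl in the cyanomethyl member and pentafluorophenyl in the pentafluorophenyl member. Left-hand side, each member: two separate molecules. One is the same in both, the nitrile sulfide, a chain of C8, N6 and S1 with a formal plus on N6 and a formal minus on S1. The other is the alkene, with two methyl groups on C4 and, on C2, a hydrogen and the varied group. Right-hand side, each member: one molecule, built on a five-membered ring. Going round that ring: S1, N6, C8, C4, C2. Two bonds form, the same pair in both members: C8-C4 and S1-C2. Gone on the right-hand side: one bond each from two multiple bonds. C4-C2, double on the left, drops to a single bond. C8-N6, triple on the left, is drawn double on the right. The formal charges on N6 and S1 are gone too. Now the varied group: it stands on C2 on both sides, directly on an atom whose bonds change. In the cyanomethyl member its methylene carbon is the atom bonded to C2, with the cyano group one atom out from there. In the pentafluorophenyl member a ring carbon of the aryl group is bonded to C2, and the five fluorines stand on the other five carbons of that aryl ring.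

Structures are not part of the comparison: reactants and products are those optimised at B3LYP-D3(BJ)/def2-SVP for both levels; both reaction energies are defined alike: the difference between the separate, relaxed molecules of the two sides, with the left-hand side subtracted; lower means further towards the negative; at 1.0 kcal/mol or less apart, two reaction energies are too close to call; the four reaction energies are electronic energies, computed for the gas phase.

At M06-2X/def2-TZVP, -47.3 kcal/mol is computed as the reaction energy of the cyanomethyl member, -43.1 kcal/mol as that of the pentafluorophenyl member; the two differ by 4.2 kcal/mol, with the cyanomethyl member the lower.

Taken at ωB97M-V/def2-TZVP, the reaction energy is -52.1 kcal/mol in the cyanomethyl member's case and -49.0 kcal/mol in the pentafluorophenyl member's, so that the cyanomethyl member lies 3.1 kcal/mol lower.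

Run the pentafluorophenyl member's reaction forwards and the cyanomethyl member's backwards, on paper: the energy of that exchange is the pentafluorophenyl member's reaction energy less the cyanomethyl member's.

On going from M06-2X/def2-TZVP to ωB97M-V/def2-TZVP the reaction energy of the cyanomethyl member shifts by -4.8 kcal/mol, the one of the pentafluorophenyl member by -5.9 kcal/mol; the difference was +4.2 kcal/mol and becomes +3.1 kcal/mol: a change of 1.1 kcal/mol.

In this class, where 1,131 pairs of 621 reactions are counted, the median sizes are 6.0 kcal/mol for the shift of a reaction energy and 0.4 kcal/mol for the change of a difference; in eight pairs out of ten the change stays at 0.8 kcal/mol or less; ranking is possible at M06-2X/def2-TZVP for 890 pairs: at ωB97M-V/def2-TZVP the ranking comes out the same in 823, opposite in none, too close to call in 67; this pair was itself counted.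

For a pair of the class that was not counted, the difference at M06-2X/def2-TZVP serves as the estimate at ωB97M-V/def2-TZVP, to within 0.8 kcal/mol eight times out of ten; the ranking is kept in 823 of 890 ranked pairs; the 0.4 kcal/mol of a difference compares with 6.0 kcal/mol for a reaction energy on its own: at least double; whether either level is right in itself, these counts do not say.

This pair's own difference changes by 1.1 kcal/mol between the two settings, outside the rule's 0.8 kcal/mol; at M06-2X/def2-TZVP as at ωB97M-V/def2-TZVP, the lower reaction energy belongs to the cyanomethyl member.

How often such an estimate holds was counted on some computed cases of the class; for further cases it may hold less often.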